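One bond has to be made and two broken in `C[S@@:4](=[O:9])[C:3](C)(C)[CH2:2]CC1CC1>>C[S:4][OH:9].C[C:3](C)=[CH:2]CC1CC1`: H2-O9 forms, and H2-C2 and C3-S4 break. As drawn, from left to right, this step is a sulfoxide syn elimination. In the reactant `C[S@@:4](=[O:9])[C:3](C)(C)[CH2:2]CC1CC1`, S4 is the sulfur centre, drawn with a defined configuration and carrying O9, a methyl group and C3. C3 carries two methyl groups besides S4 and C2. C2 is a methylene carbon, H2 is one of its two hydrogens, and its other carbon neighbour is a second methylene group, which ends on a three-membered carbon ring. O9 has no hydrogen in the reactant. With the former H2 on O9, S4-O9 drops to a single bond, and the product `CSO` is a sulfenic acid, in which sulfur carries the methyl group and oxygen carries H2. The other product, `C[C:3](C)=[CH:2]CC1CC1`, is an alkene: C2-C3 rises to a double bond, with two methyl groups on C3, and one hydrogen and the second methylene group on C2. Barriers are heights above the reactant at its lowest located minimum; nothing was optimised in a solvent model: the gas-phase geometries are kept, and the energy in such a model is computed on them as they are; every barrier here is an electronic energy at B3LYP-D3(BJ)/def2-SVP. This step's barrier is 21.1 kcal/mol in the gas phase and 22.3 kcal/mol in a conductor-like polarizable continuum model of toluene; the shift with the change of medium is +1.2 kcal/mol. Taking the 127 counted steps of the class together, this change of medium moves the barrier by +1.1 kcal/mol in the median; +0.4 kcal/mol to +1.6 kcal/mol covers eight of ten steps; this step is not one of the counted; it lies within that span. For a further step that belongs to this class, add 1.1 kcal/mol to the value in the gas phase, and the result estimates that step's barrier in the conductor-like model of toluene; the margin that goes with the estimate is 0.7 kcal/mol, the farthest that the span runs from its median; that margin is on the change of medium alone; the margin of this class is larger than half of its median shift (0.7 kcal/mol against 1.1 kcal/mol): in eight of ten counted steps the barrier shifts the same way, by +0.4 kcal/mol at one end and +1.6 kcal/mol at the other, so the class gives the direction and not the size. Taking this step as the case, 21.1 kcal/mol plus 1.1 kcal/mol is 22.2 kcal/mol, beside 22.3 kcal/mol computed in the conductor-like model of toluene; the two lie 0.1 kcal/mol apart, inside the margin; the barrier in the gas phase, left as it is, lies 1.2 kcal/mol from the value computed in the conductor-like model of toluene. B3LYP-D3(BJ)/def2-SVP puts this step's gas-phase barrier too low: on the same geometries ωB97M-V/def2-TZVP gives 34.9 kcal/mol.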